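I start with the drawing. The acetoxy member is `CC[C:3]#[N+:1][CH2-:7].CC(=O)O[CH:8]=[CH2:2]>>CC[C:3]1=[N:1][CH2:7][C@@H:8](OC(C)=O)[CH2:2]1`. The pentafluoroethyl member is `CC[C:3]#[N+:1][CH2-:7].FC(F)(F)C(F)(F)[CH:8]=[CH2:2]>>CC[C:3]1=[N:1][CH2:7][C@H:8](C(F)(F)C(F)(F)F)[CH2:2]1`. The ylide `[CH2-:7][N+:1]#[C:3]CC` is common to both. C3 carries an ethyl group, N1 sits between C3 and C7, and C7 is a methylene end. On the alkene, C2 is the other methylene end and C8 holds the group that varies. Two bonds form, C3-C2 and C7-C8, while C2-C8 drops to a single bond and N1-C3 drops from a triple to a double bond. The product holds a five-membered ring. So the change sits directly on C8, an atom that gains a bond, and next to C2, the atom that gains the other one. In one member C8 is bonded to the acetate oxygen. In the other it is bonded to a carbon with two fluorines.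

What should that do? The forecaster reasoned that the ylide would give electrons to the empty orbital of the alkene. It reasoned that an electron-poor alkene would suit this ylide. The pentafluoroethyl group should pull electrons out of the double bond. The acetoxy oxygen should push a lone pair into it. Orientation at C8 might offset part of this, but the forecaster judged that the pull of the fluorinated group would dominate. The forecaster concluded that the pentafluoroethyl member would have the lower barrier and it guessed a size for the gap.

Unless something else is named, barriers are counted from the separated molecules and given in electronic energy, in the gas phase, at ωB97M-V/def2-TZVP//B3LYP-D3(BJ)/def2-SVP. As to the ordering of the two members, the blind forecast that the pentafluoroethyl member would have the lower barrier holds: the barrier in electronic energy above the separated molecules at ωB97M-V/def2-TZVP//B3LYP-D3(BJ)/def2-SVP in the gas phase for the acetoxy member, 5.9 kcal/mol, is higher than that for the pentafluoroethyl member, -0.7 kcal/mol. The blind forecast of 3.0 kcal/mol for the gap by which the pentafluoroethyl member would lie below the other, both barriers taken in electronic energy above the separated molecules at ωB97M-V/def2-TZVP//B3LYP-D3(BJ)/def2-SVP in the gas phase, came out 3.6 kcal/mol too small. In the calculation, the barrier in electronic energy above the separated molecules at ωB97M-V/def2-TZVP//B3LYP-D3(BJ)/def2-SVP in the gas phase of the pentafluoroethyl member lies 6.6 kcal/mol below that of the acetoxy member.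

Now I go to the transition states. Bond orders are Wiberg bond orders in the IAO basis and charges are IAO charges, at B3LYP-D3(BJ)/def2-SVP. The transition state is early in both members. The group stands on C8. The bond to ask about next is C7-C8. C7-C8 at the transition state of the acetoxy member, 2.50 Å, is shorter than that bond at the transition state of the pentafluoroethyl member, 2.66 Å. Then I take C3-C2, with the rest of the dipole. The two members are about the same in the C3-C2 distance, the charge on C3 and the charge on C7, all at the transition state. I set the two bonds against each other inside each member. C3-C2 at the transition state of the acetoxy member, 2.40 Å, is shorter than C7-C8, 2.50 Å. C3-C2 at the transition state of the pentafluoroethyl member, 2.40 Å, is shorter than C7-C8, 2.66 Å. For the acetoxy member I note the progress of the bonds: at the transition state of the acetoxy member, C3-C2 and C7-C8 are about equally far along.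

I turn to the two alkene carbons. The charge on C8 at the transition state of the pentafluoroethyl member, -0.24 e, is more negative than that at the transition state of the acetoxy member, 0.00 e. On C2, the charge on C2 at the transition state of the acetoxy member, -0.33 e, is more negative than that at the transition state of the pentafluoroethyl member, -0.27 e.

Where does the step end? The reaction energy in electronic energy between the separate, relaxed molecules of the two sides at ωB97M-V/def2-TZVP//B3LYP-D3(BJ)/def2-SVP in the gas phase for the pentafluoroethyl member, -81.8 kcal/mol, is lower than that for the acetoxy member, -80.3 kcal/mol.

I check the barriers once more with the functional of the geometries. The barrier in electronic energy above the separated molecules at B3LYP-D3(BJ)/def2-SVP in the gas phase for the pentafluoroethyl member, -4.3 kcal/mol, is lower than that for the acetoxy member, 3.1 kcal/mol.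

Does the C7-C8 distance at the transition state go along with the barrier here?

In this pair the lower barrier in electronic energy above the separated molecules at ωB97M-V/def2-TZVP//B3LYP-D3(BJ)/def2-SVP in the gas phase goes with the longer C7-C8 distance at the transition state.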